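Let us start with what is on the board: `Fc1ccccc1[C:1]#[N+:5][O-:4]` and `C1CC1[C:2]#[CH:8]`. In the first molecule, C1 carries an aryl ring with a fluorine on the ring carbon next to the point of attachment. C1 is triply bonded to N5, N5 bears the formal positive charge, and O4, bonded to N5, bears the formal negative charge. That gives us a chain of three atoms, C1, N5 and O4, with N5 in the middle. In the second molecule, C2 and C8 share a triple bond. C2 carries the cyclopropyl group, and C8 carries a hydrogen and nothing else. So each molecule offers two different atoms for bonding: C1 and O4 in the first, C2 and C8 in the second.

Two atoms meeting two atoms: that is our fork. One way of pairing them is `Fc1ccccc1[C:1]#[N+:5][O-:4].C1CC1[C:2]#[CH:8]>>Fc1ccccc1-[c:1]1[n:5][o:4][cH:8][c:2]1C1CC1`. Here C1-C2 forms and O4-C8 forms, and the cyclopropyl group sits on the ring carbon next to C1. We call this the substituted carbon at carbon path, and its product is `Fc1ccccc1-c1nocc1C1CC1`. The other pairing is `Fc1ccccc1[C:1]#[N+:5][O-:4].C1CC1[C:2]#[CH:8]>>Fc1ccccc1-[c:1]1[n:5][o:4][c:2](C2CC2)[cH:8]1`. Here C1-C8 forms and O4-C2 forms, and the cyclopropyl group sits on the ring carbon next to O4. This is the substituted carbon at oxygen path, with the product `Fc1ccccc1-c1cc(C2CC2)on1`. Each product is a five-membered ring, and each path makes one new carbon-carbon bond and one new carbon-oxygen bond. The two paths differ in where the cyclopropyl group lands.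

What would one say from the drawing alone? The forecaster reasoned that forming C1-C2 would bring the aryl group on C1 into contact with the cyclopropyl group, whereas forming C1-C8 would keep the two groups apart. The forecaster argued that the terminal carbon C8 would have the larger frontier orbital coefficient and that the cyclopropyl group would reinforce this as a mild electron donor. The new carbon-carbon bond should then prefer C8. The forecaster expected that the substituted carbon at oxygen path would have the lower barrier.

Unless the sentence names something else, read every energy as electronic energy at ωB97M-V/def2-TZVP on geometries from B3LYP-D3(BJ)/def2-SVP in the gas phase and every barrier as measured from the separated molecules. The blind forecast that the substituted carbon at oxygen path would have the lower barrier does not hold: the barrier in electronic energy above the separated molecules at ωB97M-V/def2-TZVP//B3LYP-D3(BJ)/def2-SVP in the gas phase on the substituted carbon at carbon path, 15.3 kcal/mol, and that on the substituted carbon at oxygen path, 14.8 kcal/mol, are about the same.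

Those two barriers rest on two saddle points, and we can look at each in turn. On each path the reacting atoms form a ring of five atoms at the transition state. We begin with the substituted carbon at carbon path, and we ask how far apart the new partners still stand. The optimised structure has 2.22 Å for C1-C2 and 2.27 Å for O4-C8 at the transition state of the substituted carbon at carbon path. How much of the bonding is there at that point? The bond orders are of Wiberg's kind, in the IAO basis, at B3LYP-D3(BJ)/def2-SVP. At the transition state of the substituted carbon at carbon path, C1-C2 and O4-C8 are about equally far along.

Now the other saddle point, where C1-C8 and O4-C2 are the bonds to watch. In the calculation the substituted carbon at oxygen path has 2.20 Å for C1-C8 and 2.42 Å for O4-C2 at the transition state of the substituted carbon at oxygen path.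

Where does that leave our fork? The barrier in electronic energy above the separated molecules at ωB97M-V/def2-TZVP//B3LYP-D3(BJ)/def2-SVP in the gas phase of the substituted carbon at oxygen path and that of the substituted carbon at carbon path lie 0.5 kcal/mol apart, which counts as about the same. The substituted carbon at oxygen path and the substituted carbon at carbon path lie too close to name a winner.

What about the saddle points themselves, and where do they sit along the paths? The transition state is early in both paths. And the bonding at those two points? The mean share of their change in bond order that the two forming bonds have made at the transition state of the substituted carbon at carbon path, 21%, and that at the transition state of the substituted carbon at oxygen path, 19%, are about the same. Then the balance between the two forming bonds. The synchronicity at the transition state of the substituted carbon at oxygen path, 0.80, is smaller than that at the transition state of the substituted carbon at carbon path, 0.94.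

We can leave the saddle points now and turn to the two products we drew at the start. The reaction energy in electronic energy between the separate, relaxed molecules of the two sides at ωB97M-V/def2-TZVP//B3LYP-D3(BJ)/def2-SVP in the gas phase on the substituted carbon at carbon path, -82.9 kcal/mol, is higher than that on the substituted carbon at oxygen path, -86.2 kcal/mol.

One more pair of barriers goes on the board. The barrier in electronic energy above the separated molecules at B3LYP-D3(BJ)/def2-SVP in the gas phase on the substituted carbon at carbon path, 11.3 kcal/mol, and that on the substituted carbon at oxygen path, 10.8 kcal/mol, are about the same.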